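A: Here are the drawn structures: `c1(-c2ccccc2)nc2cc(ccc2nc1)NC[C:4]#[CH:9].[N:7](Cc1ccc(F)cc1)=[N+:3]=[N-:5]>>c1c(F)ccc(c1)C[n:7]1[n:3][n:5][c:4](CNc2cc3c(ncc(n3)-c3ccccc3)cc2)[cH:9]1`.

B: What sits on each reacting atom?

A: In the substrate, C9 is the terminal alkyne carbon and carries a hydrogen. C4 carries a methylene group, which is bound to an amine nitrogen on the fused ring system. In the fluorobenzyl azide, N7 carries the benzyl methylene, N3 is the central nitrogen and N5 is the terminal one. In the product, C9-N7 and C4-N5 are new bonds, and the triazole ring holds C9, C4, N5, N3 and N7. As drawn, the step is a cycloaddition of an azide to a terminal alkyne that gives the 1,4-triazole.

B: How would someone reason from this drawing?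

A: The forecaster was given the drawings, the bonds that change, the method and what was asked, but no number. The forecaster reasoned that neither partner was strongly activated. The forecaster argued that one methylene group would insulate the alkyne from the aromatic ring system. The forecaster assumed that the other methylene group would leave the fluorine almost no electronic effect.

B: What barrier would that give?

A: The forecaster expected a barrier close to that of a simple alkyl azide with a simple alkyl alkyne. The forecaster reasoned that it would mainly reflect the cost of bending the azide and the alkyne. That cost should be only partly repaid by early bond formation. The barrier should also rise somewhat if a stacked arrangement of the large aromatic partners were partly lost at the transition state.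

B: And the forming bonds?

A: The forecaster expected a fairly early transition state. The forecaster reasoned that the asynchronicity would be modest because the alkyne was barely polarised. The forecaster thought that unhindered C9 could approach N7 slightly more closely. It expected C4-N5 to be a little longer with the substituent on C4.

B: Now the calculation. What stands behind its numbers?

A: The source of both geometries and energies is OrbMol v2, which is a neural network potential. The potential was trained to match ωB97M-V/def2-TZVPD. A small network trained on similar steps at the potential's target DFT level corrected both geometries and energies. Barriers are counted from the complex of the two partners, as gas-phase electronic energy.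

B: How high is the climb?

A: This step has a barrier that comes to 22.2 kcal/mol. The blind forecast of 23.0 kcal/mol for the barrier turned out 0.8 kcal/mol too high. The step also comes with an energy of reaction of -73.2 kcal/mol, from the first minimum to the last. Just one starting arrangement and conformer of the partners was followed.

B: What do the bonds within each partner look like at the saddle point?

A: Bond orders (Wiberg) and charges were computed with GFN2-xTB. The alkyne unit shows C9-C4 with a bond order of 2.59 at the saddle. The azide unit shows N7-N3 with a bond order of 1.46 and N3-N5 with a bond order of 2.09.

B: And the new bonds?

A: Their bond orders are C9-N7 with a bond order of 0.26 and C4-N5 with a bond order of 0.26.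

B: How long is C9-N7?

A: The product side has C9-N7 of length 1.35 Å at the end of the path. The optimised transition state has a C9-N7 separation of 2.12 Å. The forecast of 2.12 Å for C9-N7 turned out right to the printed digit.

B: And C4-N5?

A: The product side has a C4-N5 separation of 1.36 Å at the path's end. The optimised transition state has C4-N5 measuring 2.16 Å. The guess of 2.16 Å for C4-N5 turned out right to the printed digit.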